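`C[C:5]#[N+:8][O-:2].CC(C)(Br)[CH:1]=[O:3]`

Swap the hydrogen on C5 for a methyl group and you have the whole difference between these two reactions. The methyl member runs as `C[C:5]#[N+:8][O-:2].CC(C)(Br)[CH:1]=[O:3]>>CC(C)(Br)[C@@H:1]1[O:2][N:8]=[C:5](C)[O:3]1`. The hydrogen member starts from `[CH:5]#[N+:8][O-:2]` and meets the same bromo aldehyde, `CC(C)(Br)[CH:1]=[O:3]`. As a chemist who makes rings like this, I look at where the new group stands. C5 is an atom that gains a bond, and the group sits directly on it. O3 of the aldehyde joins C5 to make C5-O3, and O2, at the other end of the small partner, joins the aldehyde carbon C1 to make O2-C1. C1 is the carbon next to the one carrying the bromine and two methyl groups. Those two new bonds close a ring of five atoms.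

That leaves three plain questions. What happens to the barrier, and by how much? Does the methyl group show up at C5-O3 alone, the bond on its own atom, or at O2-C1 across the ring as well? Where does each reaction end?

Here the level is ωB97M-V/def2-TZVP//B3LYP-D3(BJ)/def2-SVP in the gas phase, energies are told in electronic energy and a barrier is measured from the separated molecules, save where something else is named. On the barrier, going from the hydrogen member to the methyl member lowers the barrier in electronic energy above the separated molecules at ωB97M-V/def2-TZVP//B3LYP-D3(BJ)/def2-SVP in the gas phase by 5.0 kcal/mol, from 13.8 kcal/mol to 8.8 kcal/mol. Beside that figure stands the one from the geometry method, where the barrier in electronic energy above the separated molecules at B3LYP-D3(BJ)/def2-SVP in the gas phase for the methyl member, 7.0 kcal/mol, is lower than that for the hydrogen member, 11.4 kcal/mol.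

Now the two transition states, one bond at a time. The group stands on C5. The bond to ask about next is C5-O3. The hydrogen member shows a C5-O3 distance of 1.92 Å at the transition state of the hydrogen member, and the methyl member shows a C5-O3 distance of 1.95 Å at the transition state of the methyl member. Then the other new bond, at the aldehyde carbon: O2-C1 at the transition state of the methyl member, 2.13 Å, is shorter than that bond at the transition state of the hydrogen member, 2.20 Å. Within each member, the two distances can be read against each other. For the hydrogen member, C5-O3 at the transition state of the hydrogen member, 1.92 Å, is shorter than O2-C1, 2.20 Å. For the methyl member, O2-C1 at the transition state of the methyl member, 2.13 Å, is longer than C5-O3, 1.95 Å.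

How far has each bond come? For that, by bond order is meant the Wiberg bond order in the IAO basis, at B3LYP-D3(BJ)/def2-SVP. At the transition state of the hydrogen member, C5-O3 and O2-C1 are about equally far along. Across the pair, the two members are about the same in the share of its change in bond order that C5-O3 has made and the share of its change in bond order that O2-C1 has made, all at the transition state. On the position along the path, the transition state is early in both members.

Both reactions end in the closed ring, and the reaction energy in electronic energy between the separate, relaxed molecules of the two sides at ωB97M-V/def2-TZVP//B3LYP-D3(BJ)/def2-SVP in the gas phase for the hydrogen member, -40.3 kcal/mol, is higher than that for the methyl member, -42.9 kcal/mol.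

Does the barrier go along with the O2-C1 distance in this pair?

In this pair the lower barrier in electronic energy above the separated molecules at ωB97M-V/def2-TZVP//B3LYP-D3(BJ)/def2-SVP in the gas phase goes with the shorter O2-C1 distance at the transition state.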